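The bonds to be made in `CC[C:7]#[N+:8][N-:1]C.CCC[C:4]#[N:3]>>CCC[c:4]1[n:1](C)[n:8][c:7](CC)[n:3]1` are C7-N3 and N1-C4, two new links that join the reactants at both ends of each reacting unit, and no bond is drawn as breaking outright. One reactant is a nitrile imine, an open chain of C7, N8 and N1, with a triple bond between C7 and N8 and a single bond between N8 and N1. N8 carries the formal positive charge and N1 the formal negative charge. An ethyl group stands on C7, and a methyl group stands on N1. The other reactant is butanenitrile, whose cyano group has C4 triply bonded to N3. A propyl group stands on C4, and N3 is a terminal atom with no substituent. In the product, these five atoms make up a new ring of five atoms, and the formal charges are gone. N3 now stands between C4 and C7, and C4 now has N1 and N3 as its ring neighbours.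

The numbers of 55 reactions of our own computing, each, as drawn, a 1,3-dipolar cycloaddition of a nitrile imine to a nitrile, stand together on a card (a summary in numbers, counted over reactions of one class) of this reaction's class; all of them pair a nitrile imine with a nitrile whose cyano group stands on a saturated carbon or an aromatic ring, a cyanoformate ester, a carbamoyl cyanide, a sulfonyl cyanide, or an N,N-disubstituted cyanamide. The level is ωB97M-V/def2-TZVP//B3LYP-D3(BJ)/def2-SVP in the gas phase, the energies are electronic, and a barrier counts from the separated molecules. From 2.1 kcal/mol to 8.5 kcal/mol run the middle eight tenths of the card's barriers; the median of all is 5.7 kcal/mol. On its own members, one left out at a time, the card's estimate errs by 2.3 kcal/mol on the mean and stays within two kcal/mol for 47% of them. The card's estimate for this reaction, made without it, comes to 5.6 kcal/mol. The barrier that the calculation finds for this reaction is 6.8 kcal/mol. Of the card's barriers eight in ten fill a range, and this one lies inside it. The estimate came out 1.2 kcal/mol too low, a miss smaller than the card's mean error of 2.3 kcal/mol. At the saddle point, the card has C7-N3 between 1.96 Å and 2.38 Å in eight of ten reactions and estimates 2.11 Å; calculated: 2.17 Å; the card has N1-C4 between 2.14 Å and 2.70 Å in eight of ten reactions and estimates 2.34 Å; calculated: 2.26 Å. N1-C4 is the longer of the two forming bonds in the card's estimate and in the calculation alike.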